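`O=[S:5]1(=O)[CH2:4][CH:2]=[C:9](C2CCC2)[CH2:7]1`

Two oxygen atoms sit on the sulfur atom S5 of `O=[S:5]1(=O)[CH2:4][CH:2]=[C:9](C2CCC2)[CH2:7]1`, and its two neighbours, C4 and C7, are both methylene carbons. C7 is bonded to C9, which carries a cyclobutyl group, and C4 is bonded to C2, which carries one hydrogen. C2 and C9 share the one carbon-carbon double bond as drawn. The compound is a five-membered ring with one sulfur atom and four carbon atoms. The products are sulfur dioxide, `O=S=O`, and the diene `[CH2:4]=[CH:2][C:9](=[CH2:7])C1CCC1`, whose chain runs C4, C2, C9, C7 with the cyclobutyl group still on C9.

Two bonds break, C4-S5 and C7-S5. C4-C2 rises to a double bond, C9-C7 rises to a double bond, and C2-C9 drops to a single bond. Every carbon-carbon link of the diene chain is already present in the ring, and both oxygen atoms stay on S5.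

The forecaster pictured the step as a cheletropic extrusion. From the structures one would expect a path in one stage through one transition state, with both carbon-sulfur bonds partly broken there. The forecaster reasoned that the loss of a very stable small molecule and the gain of conjugation should help the step. It reasoned that the stable five-membered starting ring should raise the barrier. The forecaster judged the cyclobutyl group to be a plain alkyl substituent with no strong electronic pull. The forecaster reasoned that a developing allyl-like fragment should be best supported with the substituted carbon C9 at its terminus. It concluded that C4-S5 would loosen ahead of C7-S5, with C7-S5 following closely. The forecaster expected the bonding change to be spread over both bonds, and it expected a central transition state.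

Now the path itself, from the ring to the diene. What follows is electronic energy at B3LYP-D3(BJ)/def2-SVP in the gas phase wherever nothing else is named, with each barrier counted from the minimum at the reactant end of the path. The bond orders are of Wiberg's kind, in the IAO basis and the charges are IAO charges. The two bonds to S5 are the ones to watch. 3% into the stretch of the path in which the bonds change, the electronic energy at B3LYP-D3(BJ)/def2-SVP in the gas phase stands at 4.9 kcal/mol above the minimum at the reactant end of the path; C4-S5 is 1.92 Å long (bond order 0.69), C7-S5 is 1.86 Å long (0.72).

How far along the bond changes does the energy maximum stand? The transition state lies at 49% of the stretch of the path in which the bonds change. On its place along the path, the blind forecast that the transition state would be central holds: judged by how far the bond changes have come, the transition state is central. For the height of this saddle point, the calculation gives a barrier of 19.3 kcal/mol in electronic energy above the minimum at the reactant end of the path at B3LYP-D3(BJ)/def2-SVP in the gas phase. Beside it stands a barrier of 35.0 kcal/mol in electronic energy above the minimum at the reactant end of the path at ωB97M-V/def2-TZVP//B3LYP-D3(BJ)/def2-SVP in the gas phase. The blind forecast of 34.0 kcal/mol for the barrier in electronic energy above the minimum at the reactant end of the path at B3LYP-D3(BJ)/def2-SVP in the gas phase lies 14.7 kcal/mol over the calculated value.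

Do the two carbon-sulfur bonds change at once or one after the other? C4-S5 reaches half of its change at 39% of the stretch of the path in which the bonds change, and C7-S5 reaches half of its change at 51% of that stretch. The sequence: the blind forecast that C4-S5 would change before C7-S5 along the path has the numbers leaning in its favour: they put C4-S5 ahead, though not by enough on every measure for a firm call.

Past the saddle point the same two bonds to S5 remain the ones to watch, on the way to the product end. 76% into the stretch of the path in which the bonds change, the electronic energy at B3LYP-D3(BJ)/def2-SVP in the gas phase stands at 14.2 kcal/mol above the minimum at the reactant end of the path; C4-S5 is 2.74 Å long (bond order 0.09), C7-S5 is 2.51 Å long (0.17). The blind forecast that the path would run in one stage holds: the path has a single stage.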